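Notes on this one, starting with what the forecaster had in front of it. It could see the drawn structures, the bonds that change, the level, the medium and what was being asked. It could see no number of the calculation.

The reaction as drawn is `C[Si](C)(C)[C@@H:7]1[C:4](=O)[CH:8]=[C:3]1C(F)(F)F>>C[Si](C)(C)/[CH:7]=[C:3](\C(F)(F)F)[CH:8]=[C:4]=O`.

The step drawn here, read from left to right, is an electrocyclic ring opening of a cyclobutenone to a vinylketene.

Reading the left side: the four-membered ring is made of C7, C4, C8 and C3. C7 carries the trimethylsilyl group and one hydrogen, C4 is the carbonyl carbon, C8 and C3 share the ring double bond, and C3 carries the trifluoromethyl group. Reading the right side: the ring is gone and the chain is open, with the silyl group still on C7 and the trifluoromethyl group still on C3. C4 keeps its oxygen and is now the central carbon of the ketene. So C4-C7 breaks. C3-C7 rises to a double bond, C4-C8 rises to a double bond, and C8-C3 drops to a single bond.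

Now the forecast. The forecaster pictured a conrotatory motion with the silyl group on C7 rotating outward. It reasoned that outward rotation would keep that group away from the forming ketene. It also reasoned that silicon would lend electron density to the breaking bond, and that this should lower the barrier. The forecaster reasoned that C3 would change only in bond order, so its trifluoromethyl group should act mostly inductively. It thought this withdrawal would push the barrier back up a little. The forecaster assumed a typical cyclobutenone opening as the starting point, and it reasoned that the silyl gain would outweigh the trifluoromethyl cost. The forecaster pictured the breaking bond at the transition state as stretched well beyond a single bond but still clearly interacting. The forecaster expected the step to be only moderately downhill. It reasoned that the energy released on opening would be balanced against the cost of twisting the ring open, so the transition state should lie roughly midway between the two ends.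

Now the calculation. Energies are given in free energy (low modes after Grimme, 1 atm) at ωB97M-V/def2-TZVP//B3LYP-D3(BJ)/def2-SVP in the gas phase, unless something else is named, and a barrier is counted from the reactant at its lowest located minimum.

How high is the climb? Keeping the structures of the saddle point and of the minima on both sides as B3LYP-D3(BJ)/def2-SVP gave them, the barrier in free energy (low modes after Grimme, 1 atm) above the reactant at its lowest located minimum in the gas phase is 23.9 kcal/mol at B3LYP-D3(BJ)/def2-SVP, 24.0 kcal/mol at B3LYP-D3(BJ)/6-31G(d), 27.1 kcal/mol at PBE0-D3(BJ)/def2-SVP, 28.5 kcal/mol at ωB97X-D/6-311+G(d,p) and 27.3 kcal/mol at ωB97M-V/def2-TZVP. The blind forecast of 25.0 kcal/mol for the barrier in free energy (low modes after Grimme, 1 atm) above the reactant at its lowest located minimum at ωB97M-V/def2-TZVP//B3LYP-D3(BJ)/def2-SVP in the gas phase came out 2.3 kcal/mol too low.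

Does a continuum medium move the barrier? Going from the gas phase to the SMD (solvation model based on density) continuum model of acetonitrile at B3LYP-D3(BJ)/def2-SVP, in electronic energy, raises the barrier, counted from the reactant at its lowest located minimum, by 1.4 kcal/mol. Going from the gas phase to the SMD (solvation model based on density) continuum model of toluene at B3LYP-D3(BJ)/def2-SVP, in electronic energy, moves the barrier, counted from the reactant at its lowest located minimum, by 0.8 kcal/mol, which counts as about the same.

Between the two sides the calculation has a -2.1 kcal/mol reaction energy in free energy (low modes after Grimme, 1 atm) between the separate, relaxed molecules of the two sides at ωB97M-V/def2-TZVP//B3LYP-D3(BJ)/def2-SVP in the gas phase. Along the path the bonds change in one stage.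

Now the geometry of the breaking bond. The optimised structures have C4-C7 at 1.57 Å at the reactant end of the path and C4-C7 at 2.12 Å at the transition state. The forecast of 2.10 Å for C4-C7 came out 0.02 Å too short, which counts as a hit.

Next, the electrons. The bond orders are of Wiberg's kind, in the IAO basis and the charges are IAO charges, at B3LYP-D3(BJ)/def2-SVP. The two ends of the breaking bond carry C4 with a charge of 0.39 e at the reactant end of the path and C7 with a charge of -0.44 e. Then come C4 with a charge of 0.41 e at the transition state and C7 with a charge of -0.51 e.

How far have the bonds come? The breaking bond stands at a bond order of 0.43 for C4-C7, and C4-C7 has covered 56% of the way to its product bond order. The other three bonds stand at a bond order of 1.30 for C4-C8, a bond order of 1.30 for C3-C7 and a bond order of 1.44 for C8-C3. On its position along the path, the blind forecast that the transition state would be central holds: the transition state is central.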